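`C1CC1/[CH:7]=[S+:3]/[O-:8].FC(F)(F)[C:1]#[C:2]C(F)(F)F`

Notes to self on this step, starting from the drawing. C7 carries a cyclopropyl group and one hydrogen and is double-bonded to S3. S3 holds a formal positive charge and bears O8, which holds a formal negative charge. On the other partner, each alkyne carbon, C1 and C2, carries a trifluoromethyl group. The step as drawn: `C1CC1/[CH:7]=[S+:3]/[O-:8].FC(F)(F)[C:1]#[C:2]C(F)(F)F>>FC(F)(F)[C:1]1=[C:2](C(F)(F)F)[O:8][S:3][C@H:7]1C1CC1`. The step drawn here, read from left to right, is a 1,3-dipolar cycloaddition of a sulfine (a thiocarbonyl oxide) to an alkyne. Reading across the arrow, C7-C1 forms and O8-C2 forms, so a five-membered ring closes through S3, and C7-S3 drops to a single bond while C1-C2 drops from a triple to a double bond.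

What to expect from the structures alone? The forecaster reasoned that the two trifluoromethyl groups would make the alkyne strongly electron poor. It expected such an alkyne to be a very good partner for a reasonably reactive sulfine. The cyclopropyl group should neither hinder the approach nor change the electronics much. The barrier should still sit a bit above those of the most reactive dipoles, because the sulfine would have to bend out of its planar geometry. The oxygen end should also be a weak nucleophile. For the overall step, the forecaster reasoned that trading two pi bonds for two sigma bonds should be favourable. It expected the weak sulfur-oxygen single bond of the ring to count against this trade. The loss of the strong sulfur-oxygen bond of the sulfine should cost energy too. The forecaster concluded that the step should be clearly exothermic.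

Convention for everything below: barriers are counted from the separated molecules; unless something else is named they are given in electronic energy, in the gas phase, at ωB97M-V/def2-TZVP//B3LYP-D3(BJ)/def2-SVP. The saddle point comes with a barrier of 12.7 kcal/mol in electronic energy above the separated molecules at ωB97M-V/def2-TZVP//B3LYP-D3(BJ)/def2-SVP in the gas phase. The blind forecast of 13.0 kcal/mol for the barrier in electronic energy above the separated molecules at ωB97M-V/def2-TZVP//B3LYP-D3(BJ)/def2-SVP in the gas phase came out 0.3 kcal/mol too high, which counts as a hit.

Now up the ladder of energies. The zero-point correction leaves a barrier of 13.5 kcal/mol in electronic energy with zero-point energy above the separated molecules at ωB97M-V/def2-TZVP//B3LYP-D3(BJ)/def2-SVP in the gas phase. Enthalpy then gives a barrier of 13.1 kcal/mol in enthalpy above the separated molecules at ωB97M-V/def2-TZVP//B3LYP-D3(BJ)/def2-SVP in the gas phase. The next rung is free energy, with a barrier of 26.9 kcal/mol in free energy (harmonic, 1 atm) above the separated molecules at ωB97M-V/def2-TZVP//B3LYP-D3(BJ)/def2-SVP in the gas phase. Note for later: going from electronic energy to free energy (harmonic, 1 atm) at B3LYP-D3(BJ)/def2-SVP in the gas phase raises the barrier, counted from the separated molecules, by 14.2 kcal/mol. The low-mode treatment gives a barrier of 27.3 kcal/mol in free energy (low modes after Grimme, 1 atm) above the separated molecules at ωB97M-V/def2-TZVP//B3LYP-D3(BJ)/def2-SVP in the gas phase.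

A standard state is the reference concentration that every dissolved species is taken to have when its free energy is quoted, here a fixed molarity in place of a fixed pressure. The harmonic treatment then has a barrier of 25.0 kcal/mol in free energy (harmonic, 1 M) above the separated molecules at ωB97M-V/def2-TZVP//B3LYP-D3(BJ)/def2-SVP in the gas phase. The low-mode treatment has a barrier of 25.4 kcal/mol in free energy (low modes after Grimme, 1 M) above the separated molecules at ωB97M-V/def2-TZVP//B3LYP-D3(BJ)/def2-SVP in the gas phase.

Last, where the step leads. The path shows a -55.7 kcal/mol reaction energy in electronic energy between the minima at the two ends of the path at ωB97M-V/def2-TZVP//B3LYP-D3(BJ)/def2-SVP in the gas phase. The path also shows a -63.9 kcal/mol reaction energy in electronic energy between the minima at the two ends of the path at B3LYP-D3(BJ)/def2-SVP in the gas phase. The two sides show a -59.9 kcal/mol reaction energy in electronic energy between the separate, relaxed molecules of the two sides at ωB97M-V/def2-TZVP//B3LYP-D3(BJ)/def2-SVP in the gas phase. The blind forecast of -38.0 kcal/mol for the reaction energy in electronic energy between the separate, relaxed molecules of the two sides at ωB97M-V/def2-TZVP//B3LYP-D3(BJ)/def2-SVP in the gas phase came out 21.9 kcal/mol too high.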